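`CCO[C@@H:6](C)[C:5](=O)[CH:4]=[N+:7]=[N-:8]`

On the left of the step stands a diazo ketone. The diazo carbon C4 carries one hydrogen and is bonded to N7, which is bonded in turn to the terminal N8; N7 bears a formal positive charge and N8 a formal negative charge. C4 is also bonded to the carbonyl carbon C5, whose other neighbour is C6, a stereocentre bearing a hydrogen, a methyl group and an ethoxy group. The reaction as drawn is `CCO[C@@H:6](C)[C:5](=O)[CH:4]=[N+:7]=[N-:8]>>CCO[C@@H:6](C)[CH:4]=[C:5]=O.[N:7]#[N:8]`. As drawn, from left to right, this step is a Wolff rearrangement.

The reactant `CCO[C@@H:6](C)[C:5](=O)[CH:4]=[N+:7]=[N-:8]` is one molecule; the product side holds two, the ketene `CCO[C@@H:6](C)[CH:4]=[C:5]=O` and dinitrogen `[N:7]#[N:8]`. The new bond is C6-C4: C6, with its three substituents, passes from C5 to C4, and C6-C5 is gone from the product side. C4-N7 breaks, leaving N7 and N8 as a separate molecule. C5-C4, single in the reactant, rises to a double bond, and N7-N8, double in the reactant, rises to a triple bond. In the ketene C5 is bonded to two atoms, its oxygen and C4, while C4 is bonded to C5, C6 and one hydrogen. The product side carries no formal charges.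

Reaction energies are differences between the separate, relaxed molecules of the two sides; the two levels differ in how the energy is computed, not in the structures: the geometries are those of B3LYP-D3(BJ)/def2-SVP; electronic energies in the gas phase are used throughout. From B3LYP/def2-SVP to B3LYP-D3(BJ)/def2-SVP this step's reaction energy goes from -25.2 kcal/mol to -21.8 kcal/mol, a shift of +3.4 kcal/mol. In this class, with 110 steps counted, the median shift is +3.0 kcal/mol and eight of ten fall between +2.1 kcal/mol and +3.8 kcal/mol; this step, one of those counted, lies inside that span. On a further step of the class, add 3.0 kcal/mol to its reaction energy at B3LYP/def2-SVP to estimate the one at B3LYP-D3(BJ)/def2-SVP; 0.9 kcal/mol is the margin (how far that span reaches from its median); what the margin covers is the shift's spread among the counted steps, not the error of either level. Worked on this step, -25.2 kcal/mol plus 3.0 kcal/mol makes -22.2 kcal/mol, against -21.8 kcal/mol at B3LYP-D3(BJ)/def2-SVP; the two values lie 0.4 kcal/mol apart, inside the margin. This step's reaction energy is better taken from ωB97M-V/def2-TZVP, which on the same geometries gives -33.6 kcal/mol.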